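`Br/[CH:4]=[CH:2]/[CH:6]=[CH2:1].C[C:8]1=[CH:5]CCC1=O`

When the group on C8 of the cyclopentenone partner of `C=C/C=C/Br` is changed from methyl to bromo, what happens to the barrier of the ring-forming step and to its transition state?

The diene is `Br/[CH:4]=[CH:2]/[CH:6]=[CH2:1]`, with its bromine on C4 and its methylene end at C1. The partner is `C[C:8]1=[CH:5]CCC1=O` in the methyl member and `O=C1CC[CH:5]=[C:8]1Br` in the bromo member. In both, C8 stands next to the carbonyl carbon and is joined to C5 by the ring double bond. The reaction is `Br/[CH:4]=[CH:2]/[CH:6]=[CH2:1].C[C:8]1=[CH:5]CCC1=O>>C[C@:8]12C(=O)CC[C@H:5]1[CH2:1][CH:6]=[CH:2][C@H:4]2Br`, and the bromo member runs over the same labelled atoms. Two bonds form, C1-C5 and C4-C8. C6-C2 rises to a double bond, while C1-C6, C2-C4 and C5-C8 each drop to a single bond. The changed group therefore sits directly on an atom that gains a bond, and nothing else differs between the two reactions.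

That leaves several open questions. How high is the barrier in each member? Which new bond has come further at each transition state? How evenly do the two new bonds form, and where does the step end?

Unless something else is named, an energy here is an electronic energy at ωB97M-V/def2-TZVP on geometries from B3LYP-D3(BJ)/def2-SVP in the gas phase, and a barrier is counted from the separated molecules. In the calculation, going from the methyl member to the bromo member lowers the barrier in electronic energy above the separated molecules at ωB97M-V/def2-TZVP//B3LYP-D3(BJ)/def2-SVP in the gas phase by 1.9 kcal/mol, from 21.1 kcal/mol to 19.2 kcal/mol.

Now the transition states, in each of which the reacting atoms form a ring of six atoms, endo. By bond order is meant the Wiberg bond order in the IAO basis, at B3LYP-D3(BJ)/def2-SVP. The bond to ask about next is C4-C8, the new bond at the atom that carries the changed group. Its companion is C1-C5, the new bond at C5. Set side by side, the two members are about the same in the mean share of their change in bond order that the two forming bonds have made, the share of its change in bond order that C1-C5 has made and the share of its change in bond order that C4-C8 has made, all at the transition state. Within each member the two new bonds compare as follows: C1-C5 is further along than C4-C8 at the transition state of the methyl member, and at the transition state of the bromo member, C1-C5 is further along than C4-C8. Along the path, the transition state is early in both members.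

How evenly do the two new bonds form? Here the calculation separates the members: the synchronicity at the transition state of the methyl member, 0.61, is larger than that at the transition state of the bromo member, 0.51.

The step ends in the bicyclic products `C[C@]12C(=O)CC[C@H]1CC=C[C@H]2Br` and `O=C1CC[C@@H]2CC=C[C@H](Br)[C@]12Br`, each with a five-membered ring fused to a six-membered ring. Between the two sides of the step, the reaction energy in electronic energy between the separate, relaxed molecules of the two sides at ωB97M-V/def2-TZVP//B3LYP-D3(BJ)/def2-SVP in the gas phase for the methyl member, -39.2 kcal/mol, is higher than that for the bromo member, -41.7 kcal/mol.

The barriers at the level of the geometries remain to be set beside the first pair, and there the barrier in electronic energy above the separated molecules at B3LYP-D3(BJ)/def2-SVP in the gas phase for the methyl member, 13.4 kcal/mol, is higher than that for the bromo member, 10.7 kcal/mol.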